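The bonds to be made and broken are read off the labelled reaction `C[C@H:1](Cl)[C:2](=O)[N:9]=[N+:7]=[N-:8]>>C[C@H:1](Cl)[N:9]=[C:2]=O.[N:7]#[N:8]`. As drawn, from left to right, this step is a Curtius rearrangement. The reactant `C[C@H:1](Cl)[C:2](=O)[N:9]=[N+:7]=[N-:8]` is an acyl azide: the carbonyl carbon C2 bears the oxygen, C1 and the azide chain, in which N9 is bonded to C2, N7 is the central nitrogen with the formal positive charge, and N8 is the terminal nitrogen with the formal negative charge. C1 is a stereocentre and carries a methyl group, a hydrogen and a chlorine. The product side holds two molecules, the isocyanate `C[C@H:1](Cl)[N:9]=[C:2]=O` and dinitrogen `[N:7]#[N:8]`. C1-N9 is the new bond, while C1-C2 and N9-N7 are gone. C2-N9 rises to a double bond, and C2 stands between N9 and the oxygen with a double bond to each. N7-N8, drawn double in the azide, is triple in dinitrogen. Both levels are run on one set of geometries, from B3LYP-D3(BJ)/def2-SVP; by reaction energy is meant the difference between the separate, relaxed molecules of the two sides; all energies are electronic energies in the gas phase. This step's reaction energy reads -46.8 kcal/mol at B3LYP-D3(BJ)/def2-SVP and -55.7 kcal/mol at ωB97M-V/def2-TZVP: the reaction energy shifts by -8.9 kcal/mol. For this class (224 counted steps), shifts run from -9.6 kcal/mol to -8.6 kcal/mol in eight cases of ten, with a median of -9.1 kcal/mol; this step is among those counted and lies inside that span. With a further step of this class in hand, the reaction energy at ωB97M-V/def2-TZVP is estimated as the one at B3LYP-D3(BJ)/def2-SVP less 9.1 kcal/mol, allowing 0.5 kcal/mol (how far the span above reaches from its median); it is the shift's spread that the margin measures: how near either level comes to the true value is another matter. This step by the rule: -46.8 kcal/mol less 9.1 kcal/mol comes to -55.9 kcal/mol; at ωB97M-V/def2-TZVP the calculation gives -55.7 kcal/mol, a gap of 0.2 kcal/mol, inside the margin.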